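`CO[C@@:4]1(C(C)C)[CH:1]=[CH:5][C:9]1=O`

Look first at C4 in the starting material: it carries a methoxy group and an isopropyl group, and it is bonded to the ketone carbon C9 in this step: `CO[C@@:4]1(C(C)C)[CH:1]=[CH:5][C:9]1=O>>CO/[C:4](C(C)C)=[CH:1]\[CH:5]=[C:9]=O`. As drawn, from left to right, this step is an electrocyclic ring opening of a cyclobutenone to a vinylketene.

On the left stands a four-membered ring of C4, C1, C5 and C9. C1 and C5 each carry one hydrogen and share the carbon-carbon double bond of the ring, and C4 is a stereocentre with its configuration drawn. On the right stands an open chain. C9 sits at one end of it as the central carbon of the ketene unit, double-bonded to C5 and to its oxygen. C4 sits at the other end as an alkene carbon. The bond that is gone is C9-C4: it breaks. No pair of atoms that is apart on the left is bonded on the right. C1-C4 rises to a double bond, C5-C1 drops to a single bond, and C9-C5 rises to a double bond. As drawn, the methoxy group and C5 lie on the same side of the C1-C4 double bond, with the isopropyl group on the other side, and the product has no stereocentre.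

A reaction energy is the difference between the reactant and the product, each at its lowest located minimum; the energies are electronic, in the gas phase; the two levels differ in how the energy is computed, not in the structures: the geometries are those of B3LYP-D3(BJ)/def2-SVP. The reaction energy of this step is -9.0 kcal/mol at B3LYP-D3(BJ)/def2-SVP, -10.4 kcal/mol at B3LYP-D3(BJ)/def2-TZVP, a shift of -1.4 kcal/mol. Over 919 counted steps of this class, shifts run from -2.9 kcal/mol to -0.7 kcal/mol in eight cases of ten, with a median of -1.8 kcal/mol; this step, one of those counted, lies inside that span. With a further step of this class in hand, its reaction energy at B3LYP-D3(BJ)/def2-SVP less 1.8 kcal/mol stands for the one at B3LYP-D3(BJ)/def2-TZVP; 1.1 kcal/mol is the margin, that span's farthest reach from its median; the margin is on the shift between the two levels alone, not on how accurate either level is. Worked on this step, -9.0 kcal/mol less 1.8 kcal/mol makes -10.8 kcal/mol; the calculation at B3LYP-D3(BJ)/def2-TZVP has -10.4 kcal/mol, a gap of 0.4 kcal/mol, inside the margin.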